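A: Take the hydrogen member as drawn, `C/[N:2]=[C:4](C)/[CH:5]=[CH:7]\N`. N2 is an imine nitrogen with a methyl group on it, C4 bears a methyl group, C5 bears a hydrogen, and C7 bears the amino group.

B: And the product?

A: `C[N:2]1[CH:7](N)[CH:5]=[C:4]1C`, a ring of four atoms. The new bond C7-N2 forms. C5-C7 drops to a single bond, C4-C5 rises to a double bond, and C4-N2 drops to a single bond.

B: What is changed in the other member?

A: Only the group on C5, which is now a methyl group: `C/[N:2]=[C:4](C)/[C:5](C)=[CH:7]\N` gives `C[N:2]1[C@@H:7](N)[C:5](C)=[C:4]1C`. C5 is no end of the new bond. It stands next to C7 and next to C4, and both of its bonds within the reacting set change their order.

B: What would one say from the structures alone?

A: The forecaster reasoned that the chain would have to bend until N2 and C7 come near each other. It thought that the groups on C4 and C5 would then be pushed toward each other. In the forecaster's view the methyl group on C4 would face only a hydrogen in one member and a second methyl group in the other. The forecaster assumed that the two methyl groups could stay apart in the reactant, so that this cost would be paid mostly at the transition state.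

B: Was anything weighed against that?

A: The forecaster thought that a methyl group on C5 would feed some electron density into the developing C4-C5 double bond and would stabilise the transition state somewhat. The forecaster judged the first effect to outweigh the second by a small margin, and it expected the hydrogen member to have the lower barrier.

B: Then the conventions, please, ahead of any energy.

A: For the energies, what follows is electronic energy at B3LYP-D3/TZVP in the gas phase wherever nothing else is named, with each barrier counted from the reactant as the data set optimised it on its own. The energies are the RGD1 data set's own, at B3LYP-D3/TZVP; the set assigned each saddle point to its reaction with a trained classifier and reports no path followed from any of them at a DFT level; bond orders and charges are ours, at B3LYP-D3(BJ)/def2-SVP on the data set's geometries.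

B: Which of the two barriers, then?

A: The blind forecast that the hydrogen member would have the lower barrier does not hold: the barrier in electronic energy at B3LYP-D3/TZVP in the gas phase (above the reactant as the data set optimised it on its own) for the methyl member, 47.7 kcal/mol, is lower than that for the hydrogen member, 51.5 kcal/mol.

B: How wide is the gap between them?

A: In the calculation, the barrier in electronic energy at B3LYP-D3/TZVP in the gas phase (above the reactant as the data set optimised it on its own) of the methyl member lies 3.8 kcal/mol below that of the hydrogen member. As to its size, the blind forecast of 1.5 kcal/mol for the gap by which the hydrogen member would lie below the other, both barriers taken in electronic energy at B3LYP-D3/TZVP in the gas phase (above the reactant as the data set optimised it on its own), came out 5.3 kcal/mol too large.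

B: Now the two saddle points. What do bond order and charge mean here?

A: Throughout, by bond order is meant the Wiberg bond order in the IAO basis, by charge the IAO charge, at B3LYP-D3(BJ)/def2-SVP on the data set's geometries. On the position of the saddle point, the transition state is early in both members.

B: And the new bond with its two atoms?

A: Set side by side, the two members are about the same in the share of its change in bond order that C7-N2 has made, the charge on C7 and the charge on N2, all at the transition state.

B: Where does each ring closure stand in energy on the product side?

A: For the products, the reaction energy in electronic energy at B3LYP-D3/TZVP in the gas phase (between the molecules of the two sides, each as the data set optimised it on its own) for the methyl member, 22.7 kcal/mol, is lower than that for the hydrogen member, 28.8 kcal/mol.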